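`C[N+:9]([BH3-:3])=[C:6](C1OCCO1)C1OCCO1>>C[N:9]([BH2:3])[CH:6](C1OCCO1)C1OCCO1`

`CC[C:6](CC)=[N+:9](C)[BH3-:3]>>CC[CH:6](CC)[N:9](C)[BH2:3]`

Taken from left to right as drawn, the one reaction is a hydride shift from boron to carbon in the Lewis adduct of a borane and an imine and so is the other.

Both members share one frame: N9 carries a methyl group and is bonded to B3, and C6 is the carbon bonded to N9. The left-hand side of each reaction is a single molecule, the adduct: N9 has a formal plus charge, B3 a formal minus charge, and B3 bears three hydrogens, H3 among them. C6 has no hydrogen there. The right-hand side is again a single molecule, now with no formal charges, with two hydrogens on B3 and one, H3, on C6. The change is the same in both reactions: H3-C6 forms, B3-H3 breaks, and C6-N9, double on the left-hand side, drops to a single bond. What differs is the group on C6. The 1,3-dioxolan-2-yl member has two such groups on C6, each attached through the ring carbon between the two ring oxygens. That ring has five atoms. The ethyl member has two ethyl groups on C6, each attached through its methylene carbon. On both sides of both reactions, these groups sit directly on C6, an atom whose bonds change.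

The reaction energies compared are electronic ones, for the gas phase; two reaction energies within 1.0 kcal/mol of each other are too close to call; otherwise the more negative one is named as the lower; the same structures, those optimised at B3LYP-D3(BJ)/def2-SVP, are used at both levels; a reaction energy is, for both members, the difference between the reactant and the product, each at its lowest located minimum, left-hand side subtracted from right-hand side.

At B3LYP/def2-SVP the 1,3-dioxolan-2-yl member shows a reaction energy of -32.7 kcal/mol, the ethyl member one of -24.9 kcal/mol; the two differ by 7.8 kcal/mol, with the 1,3-dioxolan-2-yl member the lower.

The 1,3-dioxolan-2-yl member has a reaction energy of -32.3 kcal/mol at B3LYP-D3(BJ)/def2-SVP, the ethyl member one of -25.3 kcal/mol, so that the 1,3-dioxolan-2-yl member lies 7.0 kcal/mol lower.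

On paper, the ethyl member's reaction forwards and the 1,3-dioxolan-2-yl member's backwards add up to an exchange, whose energy is the ethyl member's reaction energy less the 1,3-dioxolan-2-yl member's.

The step from B3LYP/def2-SVP to B3LYP-D3(BJ)/def2-SVP changes the reaction energy of the 1,3-dioxolan-2-yl member by +0.4 kcal/mol and that of the ethyl member by -0.4 kcal/mol: the difference goes from +7.8 kcal/mol to +7.0 kcal/mol, a change of 0.8 kcal/mol.

In this class, where 115 pairs of 80 reactions are counted, one reaction energy shifts by 0.4 kcal/mol and a pair's difference by 0.3 kcal/mol (median sizes); in eight pairs out of ten the difference changes by 0.6 kcal/mol at most; 78 pairs can be ranked at B3LYP/def2-SVP, and at B3LYP-D3(BJ)/def2-SVP the ranking is unchanged in 73, reversed in none and lost, as too close, in 5; this pair was itself counted.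

Given a further pair from this class, carry the difference at B3LYP/def2-SVP over unchanged; eight times out of ten the difference at B3LYP-D3(BJ)/def2-SVP lies within 0.6 kcal/mol of that; the lower member stays the lower in 73 of 78 pairs that can be ranked; one reaction energy alone shifts by 0.4 kcal/mol in the median, more than the 0.3 kcal/mol of a difference but short of double; the 0.6 kcal/mol reflects how the differences scatter, not how accurate either level is.

The rule, applied to this pair, misses by 0.8 kcal/mol, outside the 0.6 kcal/mol allowed; at B3LYP/def2-SVP as at B3LYP-D3(BJ)/def2-SVP, the lower reaction energy belongs to the 1,3-dioxolan-2-yl member.

How often such an estimate holds was counted on some computed cases of the class; for further cases it may hold less often.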